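Bonds to make and break in `O=[S@@:4]1[CH2:9][C:3](F)=[CH:2][CH2:5][O:7]1>>O=[S:4]=[O:7].F[C:3](=[CH2:9])[CH:2]=[CH2:5]`: C9-S4 and C5-O7 break, C9-C3, C2-C5 and O7-S4 each rise to a double bond, and C3-C2 drops to a single bond. As drawn, from left to right, this step is a retro-hetero-Diels-Alder loss of sulfur dioxide from a sultine to a diene.

Start with the reactant. The sultine `O=[S@@:4]1[CH2:9][C:3](F)=[CH:2][CH2:5][O:7]1` is a six-membered ring as drawn, and walking round it gives S4, C9, C3, C2, C5, O7 and back to S4. S4 sits between C9 and O7, carries an exocyclic oxygen by a double bond, and is the one stereocentre in the drawing. C9 is a methylene carbon joining S4 to C3. C3 bears the fluorine and is double-bonded to C2. C2 carries one hydrogen. C5 is the second methylene carbon, joining C2 to O7. O7 is the ring oxygen, singly bonded to C5 and to S4.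

Note to self: keep the two methylene ends apart. C9 is the one bonded to S4, C5 the one bonded to O7. The fluorine is the only substituent on the four ring carbons other than hydrogen, and it sits on a reacting atom, C3, directly next to C9. On the other side of the ring, C2 and C5 bear hydrogens alone.

Now the two products. Sulfur dioxide `O=[S:4]=[O:7]` takes S4, O7 and the exocyclic oxygen, and O7 is now double-bonded to S4, just as the other oxygen is. The four carbons leave as the diene `[CH2:5]=[CH:2][C:3](=[CH2:9])F`: a chain C9, C3, C2, C5 with double bonds at C9-C3 and C2-C5, joined by the single bond C3-C2, and the fluorine still on C3.

Every pair of atoms whose bond changes is already bonded in the sultine. The drawing has the ring open at two places, C9-S4 and C5-O7, and the rest is a shift of bond order among atoms that stay joined. At the saddle point the reacting atoms form a ring of six atoms, and the transition state is endo.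

A bond's progress is the share made of its change in Wiberg bond order from end to end of the path; the energies, electronic, in the gas phase, at B3LYP-D3(BJ)/def2-SVP, count from the minimum at the reactant end of the path. 19.7 kcal/mol is the barrier, +8.0 kcal/mol the reaction energy. At the saddle point C9-S4 measures 2.26 Å (bond order 0.42) and C5-O7 measures 1.96 Å (bond order 0.41). At the saddle point the two breaking bonds have come 56% of their way on the mean; its class, 63 steps computed alike, has a median of 56%, with eight of ten from 52% to 57%: this step lies at that median. Of these steps the half with a reaction energy of +7.4 kcal/mol or under has its saddle points at a median of 54%, the other half at 56%: in this class the bonds have come less far at the saddle points of the less uphill steps; this step is of the more uphill half. Three classes computed alike, in the order of their median reaction energies, each with that median and with the median of how far the bonds have come at its saddle points: a 1,3-dipolar cycloaddition of a nitrile ylide to an alkene, 168 steps: -61.8 kcal/mol, 23%; a loss of carbon dioxide from a beta-lactone ([2+2] cycloreversion to an alkene), 167 steps: -14.9 kcal/mol, 59%; this step's class, 63 steps: +7.4 kcal/mol, 56%. A next step of this step's class has 4 points to allow for around the class's median: eight of ten or more of its steps keep within that; less far the less uphill that next step is. At the more reliable ωB97M-V/def2-TZVP the median reaction energy for the 1,3-dipolar cycloaddition of a nitrile ylide to an alkene would be about -70 kcal/mol in place of -61.8 kcal/mol.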